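Notes for later. Reactant end of the path: two separate molecules, every bond still as drawn on the left. The step as a whole is `c1ccc([C:7]#[N+:3][S-:1])cc1.C[C:2]#[C:5]c1ccoc1>>C[c:2]1[c:7](-c2ccccc2)[n:3][s:1][c:5]1-c1ccoc1`.

The step drawn here, read from left to right, is a 1,3-dipolar cycloaddition of a nitrile sulfide to an alkyne.

One reactant is `c1ccc([C:7]#[N+:3][S-:1])cc1`. Read along its chain: a phenyl ring sits on C7, C7 is triple-bonded to N3, and N3 is bonded to S1. N3 carries the formal plus charge and S1 the formal minus charge. C7 and S1 are the two ends of that three-atom chain, with N3 in the middle.

The other reactant is `C[C:2]#[C:5]c1ccoc1`. A methyl group sits on C2, a furan ring sits on C5, and C2 and C5 share the triple bond. The furan ring is attached through a ring carbon one atom removed from its oxygen.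

The product is `C[c:2]1[c:7](-c2ccccc2)[n:3][s:1][c:5]1-c1ccoc1`. It holds a new five-membered ring with no formal charges left, and the phenyl, methyl and furan groups all hang on that ring. Walking round the ring from S1 gives N3, C7, C2, C5 and back to S1. The phenyl ring on C7 and the methyl group on C2 end up on neighbouring ring atoms, and the furan ring on C5 sits next to S1.

Two bonds form: C7-C2 and S1-C5. C7-N3 and C2-C5 are drawn triple on the left and stand as ring bonds on the right.

What stays open is the energy and the path between these structures. For the energies, unless something else is named, barriers are counted from the complex of the two partners and given in electronic energy, in the gas phase, at B3LYP-D3(BJ)/def2-SVP. For the bonds, the bond orders are of Wiberg's kind, in the IAO basis and the charges are IAO charges.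

The gaps to watch are C7-C2 and S1-C5. 3% into the stretch of the path in which the bonds change, the electronic energy at B3LYP-D3(BJ)/def2-SVP in the gas phase stands at 16.5 kcal/mol above the complex of the two partners; C7-C2 is 2.64 Å long (bond order 0.06), S1-C5 is 2.88 Å long (0.08).

How high is the saddle point? The climb comes out as a barrier of 20.4 kcal/mol at B3LYP-D3(BJ)/def2-SVP in the gas phase, in electronic energy, above the complex of the two partners. Beside it stands a barrier of 22.5 kcal/mol at ωB97M-V/def2-TZVP//B3LYP-D3(BJ)/def2-SVP in the gas phase, in electronic energy, above the complex of the two partners.

Where does the transition state lie? The transition state comes at 23% of the stretch of the path in which the bonds change.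

How far have the bond changes come there? Judged by how far the bond changes have come at the transition state, 19% on average (under 40% early, over 60% late), the transition state is early; the per cent of the stretch says where it lies on the way, which is another measure. Along the path the bonds change in one stage.

Same two gaps once more, C7-C2 and S1-C5. 49% into the stretch of the path in which the bonds change, the electronic energy at B3LYP-D3(BJ)/def2-SVP in the gas phase stands at 6.6 kcal/mol above the complex of the two partners; C7-C2 is 1.89 Å long (bond order 0.70), S1-C5 is 2.48 Å long (0.59).

The path goes on beyond the point at 49% of that stretch: the energy there is still 70.7 kcal/mol above the minimum at the product end of the path. The step as drawn carries a -64.1 kcal/mol reaction energy at B3LYP-D3(BJ)/def2-SVP in the gas phase, in electronic energy, between the minima at the two ends of the path. B3LYP-D3(BJ)/def2-SVP puts this step's reaction energy too high: on the same geometries ωB97M-V/def2-TZVP gives -73.5 kcal/mol.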